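`[CH:3]#[N+:2][NH-:8].C[C:6](CO)=[CH2:4]>>C[C@:6]1(CO)[CH:3]=[N:2][NH:8][CH2:4]1`

`[CH:3]#[N+:2][NH-:8].CC[C:6](C)=[CH2:4]>>CC[C@:6]1(C)[CH:3]=[N:2][NH:8][CH2:4]1`

The two reactions shown share their class: either one, taken from left to right as drawn, is a 1,3-dipolar cycloaddition of a nitrile imine to an alkene.

The hydroxymethyl member and the ethyl member differ in one group: the hydroxymethyl group of the one stands where the ethyl group of the other stands. On the left-hand side of each reaction stand two separate molecules: the nitrile imine, with C3 triply bonded to N2 and with formal charges on N2 and N8, and an alkene with its double bond between C6 and C4. On the right-hand side stands one molecule, uncharged, with a ring of five atoms: C6, C3, N2, N8 and C4. C3-C6 and N8-C4 are the new bonds. C3-N2 drops to a double bond and C6-C4 drops to a single bond, and neither is lost outright. The changed group sits on C6, an atom whose bonds change, on both sides: on the alkene carbon at the left, on the ring carbon joined to C3 and C4 at the right.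

Which member has the lower, that is the more negative, reaction energy is said only for differences above 1.0 kcal/mol; in the solvent model no structure is relaxed again: reactants and products stand as optimised in the gas phase; a reaction energy is, for both members, the difference between the separate, relaxed molecules of the two sides, left-hand side subtracted from right-hand side; the four reaction energies are electronic energies, computed at B3LYP-D3(BJ)/def2-SVP. The hydroxymethyl member has a reaction energy of -62.3 kcal/mol in the gas phase, the ethyl member one of -60.4 kcal/mol: the hydroxymethyl member is lower in reaction energy by 1.9 kcal/mol. In a conductor-like polarizable continuum model of toluene, -61.2 kcal/mol is computed as the reaction energy of the hydroxymethyl member, -59.7 kcal/mol as that of the ethyl member: a difference of 1.5 kcal/mol, and the hydroxymethyl member lies lower. On paper, the ethyl member's reaction forwards and the hydroxymethyl member's backwards add up to an exchange, whose energy is the ethyl member's reaction energy less the hydroxymethyl member's. Between the gas phase and the conductor-like model of toluene the shifts in reaction energy are +1.1 kcal/mol for the hydroxymethyl member, +0.7 kcal/mol for the ethyl member; that takes the difference from +1.9 kcal/mol to +1.5 kcal/mol: a change of 0.4 kcal/mol. For 178 counted pairs from 213 reactions of the class, 0.4 kcal/mol is the median size of a difference's change, 0.7 kcal/mol that of a reaction energy's shift; in eight pairs out of ten the change is 0.6 kcal/mol or less; of 123 pairs with a lower member in the gas phase, that member is still the lower in the conductor-like model of toluene in 114, the other one in none, and the call is too close in 9; this pair was itself counted for the class. If a further pair from the class is to be judged, take the difference as it stands in the gas phase and use that value in the conductor-like model of toluene: eight pairs out of ten stay within 0.6 kcal/mol; of the 123 ranked pairs the ranking survives in 114; one reaction energy alone shifts by 0.7 kcal/mol in the median, more than the 0.4 kcal/mol of a difference but short of double; the 0.6 kcal/mol reflects how the differences scatter, not how accurate the continuum model is. This pair: a change of 0.4 kcal/mol in the difference, within the 0.6 kcal/mol that covers eight pairs in ten; the ranking is the same both times: the hydroxymethyl member lies lower in the gas phase and in the conductor-like model of toluene.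

How often such an estimate holds was counted on some computed cases of the class; for further cases it may hold less often.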